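Let us begin with what stands on the board. In `C[N-:8][N+:3]#[C:4]C(F)(F)F` a methyl group is attached to N8, a trifluoromethyl group is attached to C4, and N3 lies between these two ends. In `CO[C:6]#[CH:1]` a methoxy group is attached to C6, and C1 carries a hydrogen.

Each carbon of the triple bond can meet either end of the first molecule, and that gives us a fork. On the substituted carbon at nitrogen path, `C[N-:8][N+:3]#[C:4]C(F)(F)F.CO[C:6]#[CH:1]>>CO[c:6]1[n:8](C)[n:3][c:4](C(F)(F)F)[cH:1]1`, C4-C1 and N8-C6 form, and we arrive at `COc1cc(C(F)(F)F)nn1C`. On the substituted carbon at carbon path, `C[N-:8][N+:3]#[C:4]C(F)(F)F.CO[C:6]#[CH:1]>>CO[c:6]1[c:4](C(F)(F)F)[n:3][n:8](C)[cH:1]1`, C4-C6 and N8-C1 form, and we arrive at `COc1cn(C)nc1C(F)(F)F`. Each drawn product has a ring of five atoms.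

What might one expect from these structures alone? The forecaster reasoned that the trifluoromethyl group would make C4 the electrophilic end of the first molecule. It reasoned that N8 would be the nucleophilic end. The forecaster argued that the methoxy oxygen would push electron density onto C1, leaving C6 as the electrophilic end. The forecaster expected that C4 would pair with C1 and that N8 would pair with C6. The forecaster thought that a bond from C4 to C6 would put two substituted centres directly together. The forecaster expected that the substituted carbon at nitrogen path would have the lower barrier, and it guessed how wide the gap would be.

Energies are given in electronic energy at ωB97M-V/def2-TZVP//B3LYP-D3(BJ)/def2-SVP in the gas phase, unless something else is named, and a barrier is counted from the separated molecules. Now the two barriers. The blind forecast that the substituted carbon at nitrogen path would have the lower barrier holds: the barrier in electronic energy above the separated molecules at ωB97M-V/def2-TZVP//B3LYP-D3(BJ)/def2-SVP in the gas phase on the substituted carbon at carbon path, 8.9 kcal/mol, is higher than that on the substituted carbon at nitrogen path, 7.6 kcal/mol. As for the size of the separation, the blind forecast of 5.0 kcal/mol for the gap by which the substituted carbon at nitrogen path would lie below the other, both barriers taken in electronic energy above the separated molecules at ωB97M-V/def2-TZVP//B3LYP-D3(BJ)/def2-SVP in the gas phase, came out 3.7 kcal/mol too large.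

Computed side by side, the substituted carbon at nitrogen path is favoured over the substituted carbon at carbon path, of the paths computed. In the calculation, the barrier in electronic energy above the separated molecules at ωB97M-V/def2-TZVP//B3LYP-D3(BJ)/def2-SVP in the gas phase of the substituted carbon at nitrogen path lies 1.3 kcal/mol below that of the substituted carbon at carbon path.

What do the two transition states look like? In each, the reacting atoms form a ring of five atoms. By bond order is meant the Wiberg bond order in the IAO basis, by charge the IAO charge, at B3LYP-D3(BJ)/def2-SVP. Looking at the position on the path, the transition state is early in both paths. Then we ask how the two new bonds share the work. At the transition state of the substituted carbon at nitrogen path, C4-C1 and N8-C6 are about equally far along, and at the transition state of the substituted carbon at carbon path, C4-C6 and N8-C1 are about equally far along. The two paths are about the same in the mean share of their change in bond order that the two forming bonds have made, the charge on C4 and the charge on N8, all at the transition state.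

Next on the board, the synchronicity at the transition state of the substituted carbon at carbon path, 0.87, is smaller than that at the transition state of the substituted carbon at nitrogen path, 0.96.

Then we come to the two carbons of the triple bond. One transition state carries a charge of -0.34 e on C1 at the transition state of the substituted carbon at nitrogen path beside a charge of 0.15 e on C6. Its rival carries a charge of 0.14 e on C6 at the transition state of the substituted carbon at carbon path beside a charge of -0.33 e on C1.

Where do the two products stand? The reaction energy in electronic energy between the separate, relaxed molecules of the two sides at ωB97M-V/def2-TZVP//B3LYP-D3(BJ)/def2-SVP in the gas phase on the substituted carbon at carbon path, -120.8 kcal/mol, is higher than that on the substituted carbon at nitrogen path, -127.1 kcal/mol. One more look at the barriers closes the board: the barrier in electronic energy above the separated molecules at B3LYP-D3(BJ)/def2-SVP in the gas phase on the substituted carbon at carbon path, 4.9 kcal/mol, is higher than that on the substituted carbon at nitrogen path, 3.8 kcal/mol.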